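What could a forecaster see here, and what stayed hidden? Visible were the two structures, the list of bonds that change, the level and the medium. Hidden was every number of the calculation. The step as drawn is `C[NH:5]C.C[CH2:4][C:1]#N>>C[CH3:4].C[N:5](C)[C:1]#N`. Partner A is `C[NH:5]C`, which bears N5 and H5, and partner B is `C[CH2:4][C:1]#N`, which bears C1 and C4. N5 carries two methyl groups and H5. C1 is the cyano carbon, and it is joined to the methylene carbon C4. The drawn structures settle this much: C4-H5 and C1-N5 form, N5-H5 and C4-C1 break, and C1, N5, H5 and C4 make up a ring of four atoms at the transition state.

The forecaster reasoned that two strong single bonds would be traded for two others at once, in one roughly square transition state. It judged a four-center exchange between saturated partners to be orbitally unfavorable, but it was mistaken in treating both partners as saturated, since C1 has a triple bond to nitrogen. It thought C4-C1 would be a very strong bond to break. The forecaster expected a barrier in the range it pictured for exchanges of this kind between neutral organic molecules. The forecaster reasoned that the trade of N5-H5 and C4-C1 for C1-N5 and C4-H5 should be close to thermoneutral. The forecaster concluded that the transition state should sit near the middle of the path. The forecaster pictured C1-N5 as long but clearly engaged. It expected N5-H5 to be stretched and H5 to be shared between N5 and C4.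

What has to be settled before any height can be named? The terms come first: unless something else is named, an energy here is an electronic energy at ωB97M-V/def2-TZVP on geometries from B3LYP-D3(BJ)/def2-SVP in the gas phase, and a barrier is counted from the complex of the two partners. For the separated molecules the calculation arrives at a barrier of 83.0 kcal/mol in electronic energy above the separated molecules at B3LYP-D3(BJ)/def2-SVP in the gas phase. What is that height made of? The 17.5 kcal/mol of electronic energy to distort partner A, the 75.0 kcal/mol of electronic energy to distort partner B and the electronic interaction energy of -9.5 kcal/mol between them add up to the barrier of 83.0 kcal/mol in electronic energy above the separated molecules at B3LYP-D3(BJ)/def2-SVP in the gas phase. One height remains, and the calculation puts it at a barrier of 94.6 kcal/mol in electronic energy above the complex of the two partners at ωB97M-V/def2-TZVP//B3LYP-D3(BJ)/def2-SVP in the gas phase. The blind forecast of 75.0 kcal/mol for the barrier in electronic energy above the complex of the two partners at ωB97M-V/def2-TZVP//B3LYP-D3(BJ)/def2-SVP in the gas phase lies 19.6 kcal/mol under the calculated value. And what separates the two ends of the path? The answer is a reaction energy in electronic energy between the minima at the two ends of the path at ωB97M-V/def2-TZVP//B3LYP-D3(BJ)/def2-SVP in the gas phase that comes to 7.2 kcal/mol. At this level, the step between these minima is more uphill than the nearly thermoneutral trade the forecaster expected.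

Next comes the geometry, and each length needs a reference point. The bond to hydrogen on nitrogen starts with an N5-H5 distance of 1.02 Å at the reactant end of the path, and the optimised structure has an N5-H5 distance of 1.20 Å at the transition state. The forecast of 1.30 Å for N5-H5 is 0.10 Å longer than the calculated value and counts as a hit. C1-N5 is a forming bond. Its target is a C1-N5 distance of 1.33 Å at the product end of the path, and the optimised structure has a C1-N5 distance of 1.47 Å at the transition state. The forecast of 1.90 Å for C1-N5 is 0.43 Å longer than the calculated value. What of the other two bonds? C4-C1 starts with a C4-C1 distance of 1.46 Å at the reactant end of the path and stands at a C4-C1 distance of 2.14 Å at the transition state. C4-H5 has a C4-H5 distance of 1.10 Å at the product end of the path as its target and stands at a C4-H5 distance of 1.58 Å at the transition state.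

Bond orders and charges need a definition of their own: the bond orders are of Wiberg's kind, in the IAO basis and the charges are IAO charges, at B3LYP-D3(BJ)/def2-SVP. Which way does charge move between the partners? Partner A has given up 0.50 e of charge at the transition state, and partner B has taken up 0.50 e of charge at the transition state. On the orbital side, the gap from the HOMO of partner A to the LUMO of partner B at B3LYP-D3(BJ)/def2-SVP, 6.5 eV, is smaller than the gap from the HOMO of partner B to the LUMO of partner A at B3LYP-D3(BJ)/def2-SVP, 10.4 eV.

What do the bonds themselves show? The bond order of C4-H5 at the transition state, 0.27, is smaller than that of C1-N5, 0.90, and the bond order of N5-H5 at the transition state, 0.52, is larger than that of C4-C1, 0.34. A bond order alone says nothing about the distance travelled, so each bond has to be set against its own end point. C1-N5 has covered 75% of the way to its product bond order at the transition state, and C4-C1 has covered 68% of the way to its product bond order. For the two bonds to H5, N5-H5 has covered 43% of the way to its product bond order, and C4-H5 has covered 28% of the way to its product bond order. How many stages does the path have? The path has a single stage. Within it, along the path C1-N5 changes before N5-H5, and along the path N5-H5 and C4-H5 change together. Where, then, does the transition state stand? The four forming and breaking bonds have made 54% of their change in bond order on average at the transition state. The blind forecast that the transition state would be central holds: the transition state is central.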